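What has to be made? Reading `CC[CH:8]=[N+:3]=[N-:7].CCS[CH:5]=[CH2:6]>>CCS[C@H:5]1[N:7]=[N:3][C@H:8](CC)[CH2:6]1`, two bonds form: C8-C6 and N7-C5. What has to go? No bond is drawn as breaking outright, yet C8-N3 drops to a single bond and C6-C5 drops to a single bond. Which end of the diazo unit meets which carbon of the alkene? The terminal nitrogen N7 meets C5, the carbon carrying the ethylthio group, and C8, the carbon carrying the ethyl group, meets C6, the methylene end. The product holds a ring of five atoms: C5, N7, N3, C8 and C6. The step drawn here, read from left to right, is a 1,3-dipolar cycloaddition of a diazo compound to an alkene.

That much the drawing settles. Two matters stay open: how high does the saddle point between the two ends stand, and is "the barrier" one number at all? A height is meaningless until one knows which energy it is, where it is counted from and which method produced it. Those terms come first: unless something else is named, an energy here is an electronic energy at ωB97M-V/def2-TZVP on geometries from B3LYP-D3(BJ)/def2-SVP in the gas phase and a barrier is counted from the separated molecules. With them fixed, the calculation gives a 13.4 kcal/mol barrier at ωB97M-V/def2-TZVP//B3LYP-D3(BJ)/def2-SVP in the gas phase, in electronic energy, above the separated molecules.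

A sceptic stops there and asks what that number depends on. What becomes of it when the structures stay untouched and only the method that prices them changes? Keeping the structures of the saddle point and of the minima on both sides as B3LYP-D3(BJ)/def2-SVP gave them, the barrier in electronic energy above the separated molecules in the gas phase is 9.4 kcal/mol at B3LYP-D3(BJ)/def2-SVP, 12.3 kcal/mol at M06-2X/6-311+G(d,p), 10.8 kcal/mol at M06-2X/6-31G(d), 14.7 kcal/mol at M06-2X/def2-TZVP and 13.4 kcal/mol at ωB97M-V/def2-TZVP. What has to be known next is the size of each shift against the level that supplied the geometries. Take the first comparison: from B3LYP-D3(BJ)/def2-SVP to M06-2X/6-31G(d)//B3LYP-D3(BJ)/def2-SVP the barrier, counted from the separated molecules, rises by 1.4 kcal/mol; both barriers are in electronic energy in the gas phase. For the second, from B3LYP-D3(BJ)/def2-SVP to M06-2X/6-311+G(d,p)//B3LYP-D3(BJ)/def2-SVP the barrier, counted from the separated molecules, rises by 2.9 kcal/mol; both barriers are in electronic energy in the gas phase. For the third, from B3LYP-D3(BJ)/def2-SVP to M06-2X/def2-TZVP//B3LYP-D3(BJ)/def2-SVP the barrier, counted from the separated molecules, rises by 5.3 kcal/mol; both barriers are in electronic energy in the gas phase.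

One question remains: where does the step lead once the saddle point is passed, and does that answer depend on the method as well? The step has a -30.1 kcal/mol reaction energy at B3LYP-D3(BJ)/def2-SVP in the gas phase, in electronic energy, between the minima at the two ends of the path. It also has a -37.6 kcal/mol reaction energy at ωB97M-V/def2-TZVP//B3LYP-D3(BJ)/def2-SVP in the gas phase, in electronic energy, between the minima at the two ends of the path.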